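`C/[CH:8]=[N+:1](/C)[O-:4].FC(F)(F)OC[C:7]#[CH:3]>>C[C@H:8]1[N:1](C)[O:4][C:7](COC(F)(F)F)=[CH:3]1`

`C/[CH:8]=[N+:1](/C)[O-:4].COCC[C:7]#[CH:3]>>COCC[C:7]1=[CH:3][C@H:8](C)[N:1](C)[O:4]1`

The two reactions drawn here belong to one class: read from left to right, each is a 1,3-dipolar cycloaddition of a nitrone to an alkyne.

The single change between the two structures lies in the alkyne: a methylene carbon bonded to C7 carries a trifluoromethoxy group in the trifluoromethoxy member and a methoxymethyl group in the methoxymethyl member. This changed group stands not on a reacting atom but on a neighbour of one; the methylene carbon separates it from C7. The other partner is the same nitrone in both members: C8 carries a methyl group and a hydrogen and is double-bonded to the positively charged N1, which also bears a methyl group and the negatively charged O4. The alkyne is terminal, with a hydrogen on C3 and a triple bond C3-C7. Two new bonds form, C8-C3 and O4-C7, and no bond is drawn as breaking. C8-N1 drops to a single bond, and C3-C7 stands as a double bond in the product. N1 and O4 end up without formal charges. Each product is a neutral isoxazoline, a five-membered ring of O4, N1, C8, C3 and C7, with methyl groups on N1 and C8 and the side chain of the alkyne on C7.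

The level B3LYP-D3(BJ)/def2-SVP and the gas phase apply to every barrier here; no lower barrier is named where the two lie within 1.0 kcal/mol; the geometries come from B3LYP-D3(BJ)/def2-SVP for both kinds of energy, the harmonic frequencies from the same level; the two barriers have the same kind of zero: the separated molecules; a free energy here means 298.15 K and an ideal gas at 1 atm for every molecule; from two separated molecules a barrier in free energy also counts the free motion that is lost when the two move as one at the saddle point, which the electronic energy leaves out.

In electronic energy one finds a barrier of 5.2 kcal/mol for the trifluoromethoxy member and of 7.0 kcal/mol for the methoxymethyl member; the trifluoromethoxy member's is the lower by 1.8 kcal/mol.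

In free energy, the trifluoromethoxy member has a barrier of 19.1 kcal/mol and the methoxymethyl member one of 22.2 kcal/mol: the two lie 3.1 kcal/mol apart, and the trifluoromethoxy member has the lower barrier.

Between electronic energy and free energy the two barriers move by +13.9 kcal/mol (the trifluoromethoxy member) and +15.2 kcal/mol (the methoxymethyl member); the gap, the methoxymethyl member's barrier less the trifluoromethoxy member's, goes from +1.8 kcal/mol to +3.1 kcal/mol: a move of 1.3 kcal/mol.

Among 332 counted pairs that 337 reactions of the class form, a barrier's move has a median size of 13.5 kcal/mol, a gap's move one of 0.4 kcal/mol, and eight of ten gaps move by no more than 0.9 kcal/mol; where the gap is called in electronic energy, in 222 pairs, the order holds in free energy in 196, turns in none and is too close to call in 26; the count takes in this pair too.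

Turning to a further pair of the class, the gap in free energy is estimated as the gap in electronic energy, plus or minus 0.9 kcal/mol in eight cases of ten; a barrier by itself moves by 13.5 kcal/mol in the median, at least twice as far as a gap (0.4 kcal/mol); the 0.9 kcal/mol comes from the spread of the gaps' moves and says nothing of the error of the harmonic treatment.

This pair's gap moves by 1.3 kcal/mol, beyond the allowance of 0.9 kcal/mol; the pair's order holds: the trifluoromethoxy member has the lower barrier in electronic energy and in free energy.

How often such an estimate holds was counted on some computed cases of the class; for further cases it may hold less often.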